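At the reactant end of the path, before any bond has started to change, the molecule is an acetate ester of a tertiary alcohol. The step as drawn is `C[C:7](=[O:2])[O:4][C:9]1([CH3:3])CCCC1>>C[C:7]([OH:2])=[O:4].C1CC[C:9](=[CH2:3])C1`. The step drawn here, read from left to right, is an ester pyrolysis (syn elimination of an acid from a carboxylic or carbonic ester). The reactant `C[C:7](=[O:2])[O:4][C:9]1([CH3:3])CCCC1` has C7 as its ester carbon: C7 carries a methyl group, a double bond to O2 and a single bond to O4. O4 is the ester oxygen and links C7 to C9. C9 bears no hydrogen: its four neighbours are O4, C3 and two methylene groups of the carbocycle. That carbocycle has five members, C9 and four methylene carbons, and it is still present in the alkene product. C3 is a methyl carbon with three hydrogens, of which H3 is the one that moves, and C3 carries no other substituent. O2 is bonded to C7 alone and has no hydrogen in the reactant.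

The right side of the reaction shows two molecules in place of one: acetic acid `C[C:7](=[O:4])[OH:2]` and methylenecyclopentane `[CH2:3]=[C:9]1CCCC1`. Reading from the left, H3 moves from carbon to oxygen: the H3-C3 bond breaks and the H3-O2 bond forms. The C9-O4 bond breaks, and this separates the acid from the hydrocarbon. C3-C9 rises to a double bond, and C3 ends as a methylene end that keeps its two remaining hydrogens. In the acid part, O4-C7 rises to a double bond and C7-O2 drops to a single bond. The two oxygens thus exchange roles: O2, the carbonyl oxygen of the ester, becomes the hydroxyl oxygen of the acid, and O4, the ester oxygen, becomes the carbonyl oxygen. The methyl group on C7 and the four methylene carbons of the carbocycle appear in none of these bond changes. At the saddle point the reacting atoms H3, O2, C7, O4, C9 and C3 form a ring of six atoms.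

At B3LYP-D3(BJ)/def2-SVP in the gas phase: electronic energies, counted from the minimum at the reactant end of the path; a bond's progress is the share made of its change in Wiberg bond order between the path's two ends. This step's barrier is 40.1 kcal/mol and its reaction energy +11.0 kcal/mol. The saddle point has H3-O2 at 1.41 Å (bond order 0.29), H3-C3 at 1.25 Å (bond order 0.56) and C9-O4 at 2.22 Å (bond order 0.23). At the saddle point the three forming and breaking bonds have come 51% of their way on the mean; its class, 208 steps computed alike, has a median of 53%, with eight of ten from 50% to 55%: this step lies at the lower edge of that span, within a point of its end. Of these steps the half with a reaction energy of +8.8 kcal/mol or under has its saddle points at a median of 52%, the other half at 53%: within a point of each other: in this class the two halves do not part; this step is of the more uphill half. Beside two other classes computed alike, from the most downhill on, each with its median reaction energy and the median of how far the bonds have come at its saddle points: 244 steps of the kind a [4+2] cycloaddition of an alpha-oxoketene with an alkyne to a 4H-pyran-4-one: -58.4 kcal/mol, 24%; 39 steps of the kind a 1,4-shift of a hydrogen from the syn alkyl group of a carbonyl oxide to its end oxygen: -17.0 kcal/mol, 43%; this step's own class, 208 steps: +8.8 kcal/mol, 53%. In this step's class the bonds have come within 3 points of the class's median in eight of ten or more of the steps: so much to allow for on a next step of the class.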